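`CS[C:2]([O:1][C@@H:4](CCOC(C)=O)[CH2:5]C)=[S:3]>>CC(=O)OCC/[CH:4]=[CH:5]/C.CS[C:2](=[O:1])[SH:3]`

`COC(=O)CC[C@H:4]([CH2:5]C)[O:1][C:2](SC)=[S:3]>>COC(=O)CC/[CH:4]=[CH:5]/C.CS[C:2](=[O:1])[SH:3]`

Taken from left to right as drawn, each of the two reactions is a Chugaev elimination.

Both the acetoxymethyl member and the (methoxycarbonyl)methyl member have the same reacting end. On the left-hand side stands one molecule: C4 carries O1, O1 is joined to C2, and C2 carries S3 through a double bond and also a methylthio group. C5, joined to C4, carries H5 and a methyl group. On the right-hand side of each reaction stand two molecules: a trans alkene, with C4 and C5 as its double-bonded carbons, and a small sulfur compound built on C2, with the former H5 on S3. The changes are the same in both reactions. H5-S3 forms, while H5-C5 and C4-O1 break. C5-C4 rises to a double bond, O1-C2 rises to a double bond, and C2-S3 drops to a single bond.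

The one changed group is the acetoxymethyl group in the acetoxymethyl member and the (methoxycarbonyl)methyl group in the (methoxycarbonyl)methyl member. On the left-hand side, one methylene carbon lies between this group and C4. On the right-hand side, the group stays in the alkene, with that methylene carbon between it and C4.

The four reaction energies are electronic energies, computed at B3LYP-D3(BJ)/def2-SVP; lower means more negative or less positive, and a lower member is named only where the two differ by more than 1.0 kcal/mol; for both members the reaction energy is taken between the separate, relaxed molecules of the two sides, right-hand side less left-hand side; the structures of reactants and products were optimised once, in the gas phase, and both media use them.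

The acetoxymethyl member's reaction energy in the gas phase amounts to 15.9 kcal/mol, the (methoxycarbonyl)methyl member's to 18.0 kcal/mol; the two differ by 2.1 kcal/mol, with the acetoxymethyl member the lower.

The acetoxymethyl member has a reaction energy of 14.5 kcal/mol in a conductor-like polarizable continuum model of acetonitrile, the (methoxycarbonyl)methyl member one of 16.8 kcal/mol: the acetoxymethyl member is lower in reaction energy by 2.3 kcal/mol.

On paper, the (methoxycarbonyl)methyl member's reaction forwards and the acetoxymethyl member's backwards add up to an exchange, whose energy is the (methoxycarbonyl)methyl member's reaction energy less the acetoxymethyl member's.

On going from the gas phase to the conductor-like model of acetonitrile the reaction energy of the acetoxymethyl member shifts by -1.4 kcal/mol, the one of the (methoxycarbonyl)methyl member by -1.2 kcal/mol; that takes the difference from +2.1 kcal/mol to +2.3 kcal/mol: a change of 0.2 kcal/mol.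

For this class the count runs over 124 pairs, which draw on 141 reactions: a reaction energy shifts by 1.2 kcal/mol in the median, a difference by 0.6 kcal/mol (sizes only); eight in ten differences change by 1.2 kcal/mol at most; ranking is possible in the gas phase for 96 pairs: in the conductor-like model of acetonitrile the ranking comes out the same in 84, opposite in none, too close to call in 12; this pair is one of the pairs counted for the class.

If a further pair from the class is to be judged, the difference in the gas phase is kept as the estimate in the conductor-like model of acetonitrile, with 1.2 kcal/mol either way covering eight cases out of ten; the ranking is kept in 84 of 96 ranked pairs; one reaction energy alone shifts by 1.2 kcal/mol in the median, at least double the 0.6 kcal/mol of a difference; agreement between the two settings is counted; the accuracy of the continuum model is a separate matter.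

For this pair the rule is off by 0.2 kcal/mol, a miss within the 1.2 kcal/mol that covers eight pairs in ten; the acetoxymethyl member stays the lower member, in the gas phase and in the conductor-like model of acetonitrile.

How often such an estimate holds was counted on some computed cases of the class; for further cases it may hold less often.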